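`O=[C:1]1[NH:9]C[CH2:6][NH:3]1`

Let us start with the bonds. Three break: C6-H6 breaks, N9-H9 breaks, and the ring bond C1-N3 breaks. One bond forms, H9-H6, and that is the hydrogen molecule leaving. Here is the whole step with its labels: `O=[C:1]1[NH:9]C[CH2:6][NH:3]1>>[H][H].[H]/[N:3]=[CH:6]/C[N:9]=[C:1]=O`.

We read the reactant `O=[C:1]1[NH:9]C[CH2:6][NH:3]1` as drawn. It is a ring of five atoms, a carbonyl carbon C1 held between two nitrogens, N9 and N3, with two methylene carbons closing the loop. H9 is on N9, and H6 is on C6, the carbon next to N3. Once C1-N3 breaks the ring is open, so we get a chain, `[H]/[N:3]=[CH:6]/C[N:9]=[C:1]=O`. In that chain C6-N3 rises to a double bond, and C1-N9 rises to a double bond, which leaves C1 doubly bonded on both sides, to oxygen and to N9.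

Now we trace the reacting atoms around: H9, N9, C1, N3, C6, H6 and back to H9. At the saddle point these form a ring of six atoms.

The structures tell us what has to happen; they tell us nothing about the price. How high is the barrier for this step? And how does that number depend on the level at which we evaluate it, given that the saddle point and the minima on both sides come from one optimisation and every other level is a single point on those structures?

Before any energy we fix our convention: unless something else is named, an energy here is an electronic energy at B3LYP-D3(BJ)/def2-SVP in the gas phase, and a barrier is counted from the minimum at the reactant end of the path.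

For the barriers we take the level of the optimisation, then its partner with the dispersion term left out, then the third level: with the saddle point and the minima on both sides kept as optimised at B3LYP-D3(BJ)/def2-SVP, the barrier in electronic energy above the minimum at the reactant end of the path in the gas phase comes to 87.3 kcal/mol at B3LYP-D3(BJ)/def2-SVP, 89.2 kcal/mol at B3LYP/def2-SVP and 90.7 kcal/mol at ωB97M-V/def2-TZVP.

The reaction energies get their own turn. For the level of the optimisation we write down a reaction energy in electronic energy between the minima at the two ends of the path at B3LYP-D3(BJ)/def2-SVP in the gas phase that comes to 47.5 kcal/mol. With the dispersion term left out we have a reaction energy in electronic energy between the minima at the two ends of the path at B3LYP/def2-SVP//B3LYP-D3(BJ)/def2-SVP in the gas phase that comes to 46.8 kcal/mol. The third level yields a reaction energy in electronic energy between the minima at the two ends of the path at ωB97M-V/def2-TZVP//B3LYP-D3(BJ)/def2-SVP in the gas phase that comes to 49.0 kcal/mol.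

Now the shifts against the geometry's own level, in the same order. As for the dispersion term, at B3LYP-D3(BJ)/def2-SVP, in electronic energy, the D3(BJ) dispersion term lowers the barrier, counted from the minimum at the reactant end of the path, by 1.9 kcal/mol. As for the third level, in electronic energy in the gas phase, the change from B3LYP-D3(BJ)/def2-SVP to ωB97M-V/def2-TZVP//B3LYP-D3(BJ)/def2-SVP raises the barrier, counted from the minimum at the reactant end of the path, by 3.4 kcal/mol.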